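What stands at the reacting atoms as drawn? The step reads `N#CC1(C#N)C[C:6](=[O+:5][O-:7])C1.N#CCC[NH2:1]>>N#CCC[NH:1][C:6]1([O:5][OH:7])CC(C#N)(C#N)C1`.

The step drawn here, read from left to right, is an addition of an N-H bond across a carbonyl oxide.

Which two molecules stand on the reactant side? One is `N#CC1(C#N)CC(=[O+][O-])C1`, a carbonyl oxide built on a four-membered carbon ring, with two cyano groups on one ring carbon. The other is `N#CCCN`, a primary amine whose chain of two methylene groups ends in a cyano group.

Where are the reacting atoms in them? C6 is the ring carbon two bonds away from the carbon with the cyano groups, and it carries the carbonyl oxide unit: a double bond to O5, which bears the formal positive charge, and beyond O5 the terminal O7, which bears the formal negative charge and has no hydrogen. N1 is the amine nitrogen, and H1 is one of its two hydrogens.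

What does the product side hold? One molecule, `N#CCCNC1(OO)CC(C#N)(C#N)C1`, with both reactants joined in it.

Which bonds differ between the two sides? C6-N1 forms and links the two molecules. O7-H1 forms as well, and N1-H1 breaks, which places H1 on the terminal oxygen. C6-O5 drops to a single bond, and the formal charges on O5 and O7 are gone.

What stands at the reacting atoms on the product side? C6 bears the amine nitrogen and a hydroperoxy group, and N1 is a secondary amine nitrogen with one hydrogen.

The level is B3LYP-D3(BJ)/def2-SVP in the gas phase, for geometries and harmonic frequencies too; each reaction energy is the difference between the separate, relaxed molecules of the two sides: what the product side has, less what the reactant side has; throughout this class two molecules become one; 298.15 K, every species an ideal gas at 1 atm; the entropy term means minus the temperature times the entropy of the product side less that of the reactant side, so lost entropy shows as a plus.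

The correction of this step is +16.1 kcal/mol: its reaction energy is -55.9 kcal/mol in electronic energy and -39.8 kcal/mol in free energy.

Two molecules end as one, so free motion has turned into vibration: the entropy term alone comes to +13.1 kcal/mol; zero-point energy and thermal enthalpy make up the other +3.0 kcal/mol of the correction.

Over 30,148 computed steps of every class in which two molecules become one (up to 28 non-hydrogen atoms), the corrections have +18.1 kcal/mol as their median, and four in five of them lie from +16.0 kcal/mol to +19.8 kcal/mol; for a step whose class is not counted, that gives the rule by the count of molecules: electronic reaction energy plus 18.1 kcal/mol, margin 2.1 kcal/mol. That count is mostly of cycloadditions, though, and a whole class of any kind can lie outside its margin, often at about 15 kcal/mol.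

In this class by itself 41 steps are counted: a median correction of +15.8 kcal/mol, with four in five from +13.9 kcal/mol to +17.2 kcal/mol; the step told here stands inside that range.

On a further step of the class the estimate of the reaction energy in free energy is its electronic reaction energy plus 15.8 kcal/mol, with a margin of 1.9 kcal/mol (how far that range reaches from its median: at least four in five of the counted steps stay within that margin); both margins are on the correction between the two kinds of energy, neither on the level's own error.

Worked on this step, the rule by the count of molecules gives -37.8 kcal/mol; the calculation has -39.8 kcal/mol; the two lie 2.0 kcal/mol apart, inside the count's margin of 2.1 kcal/mol.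

The class's rule, worked likewise: -55.9 kcal/mol plus 15.8 kcal/mol gives -40.1 kcal/mol, and that lies 0.3 kcal/mol from the computed -39.8 kcal/mol, inside the class's margin of 1.9 kcal/mol; the nearer estimate is the class's.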